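Let us put the step on the board: `C[N+:3]([C-:5](c1ccccc1)[CH:6]=[CH2:4])=[CH2:9]>>C[N:3]1[C:5](c2ccccc2)=[CH:6][CH2:4][CH2:9]1`. One bond has to be made, C9-C4, joining the methylene end on N3 to the terminal carbon of the vinyl group on C5. No bond breaks outright in the drawing; the other changes are changes of order. N3-C9 drops to a single bond. C6-C4 drops to a single bond. C5-C6 rises to a double bond. On the left, N3 carries a formal positive charge and a methyl group, and C5 carries a formal negative charge and the phenyl ring. On the right, both formal charges are gone. The product holds a five-membered ring. Its members are N3, C5, C6, C4 and C9.

The step drawn here, read from left to right, is a 1,5-electrocyclisation of a C-vinyl azomethine ylide.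

So what do we want to know? How high is the saddle point between these two structures? From which point on the energy surface do we count it? What happens to the number when we keep the geometries and change the level, or add a continuum medium? And where does the step end up?

We need an energy now, so we fix the convention: unless something else is named, an energy here is an electronic energy at ωB97M-V/def2-TZVP on geometries from B3LYP-D3(BJ)/def2-SVP in the gas phase, and a barrier is counted from the reactant at its lowest located minimum. For this saddle point the calculation gives a barrier in electronic energy above the reactant at its lowest located minimum at ωB97M-V/def2-TZVP//B3LYP-D3(BJ)/def2-SVP in the gas phase that comes to 8.8 kcal/mol.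

Now the starting point of that count. The path has a minimum of its own at its reactant end, and we can start there too. For the same saddle point, that count yields a barrier in electronic energy above the minimum at the reactant end of the path at ωB97M-V/def2-TZVP//B3LYP-D3(BJ)/def2-SVP in the gas phase that comes to 7.0 kcal/mol.

Next we hold the geometries still and swap the level: the barrier in electronic energy above the reactant at its lowest located minimum in the gas phase, always with the saddle point and the minima on both sides as optimised at B3LYP-D3(BJ)/def2-SVP, comes to 10.5 kcal/mol at B3LYP-D3(BJ)/def2-SVP, 10.9 kcal/mol at B3LYP-D3(BJ)/def2-TZVP, 10.1 kcal/mol at M06-2X/6-31G(d), 10.8 kcal/mol at M06-2X/def2-TZVP and 8.8 kcal/mol at ωB97M-V/def2-TZVP. How far does each one stand from the level of the geometries? We take them in turn. Going from B3LYP-D3(BJ)/def2-SVP to B3LYP-D3(BJ)/def2-TZVP//B3LYP-D3(BJ)/def2-SVP, in electronic energy in the gas phase, moves the barrier, counted from the reactant at its lowest located minimum, by 0.4 kcal/mol, which counts as about the same. Then, going from B3LYP-D3(BJ)/def2-SVP to M06-2X/6-31G(d)//B3LYP-D3(BJ)/def2-SVP, in electronic energy in the gas phase, moves the barrier, counted from the reactant at its lowest located minimum, by 0.4 kcal/mol, which counts as about the same. And going from B3LYP-D3(BJ)/def2-SVP to M06-2X/def2-TZVP//B3LYP-D3(BJ)/def2-SVP, in electronic energy in the gas phase, moves the barrier, counted from the reactant at its lowest located minimum, by 0.3 kcal/mol, which counts as about the same.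

The continuum media come at the end of the list, two media with two models each. Here, going from the gas phase to a conductor-like polarizable continuum model of acetonitrile at B3LYP-D3(BJ)/def2-SVP, in electronic energy, moves the barrier, counted from the reactant at its lowest located minimum, by 0.0 kcal/mol, which counts as about the same. With the other model, going from the gas phase to the SMD (solvation model based on density) continuum model of acetonitrile at B3LYP-D3(BJ)/def2-SVP, in electronic energy, moves the barrier, counted from the reactant at its lowest located minimum, by 0.5 kcal/mol, which counts as about the same. For the second medium, going from the gas phase to a conductor-like polarizable continuum model of toluene at B3LYP-D3(BJ)/def2-SVP, in electronic energy, moves the barrier, counted from the reactant at its lowest located minimum, by 0.0 kcal/mol, which counts as about the same. And with its other model, going from the gas phase to the SMD (solvation model based on density) continuum model of toluene at B3LYP-D3(BJ)/def2-SVP, in electronic energy, moves the barrier, counted from the reactant at its lowest located minimum, by 0.4 kcal/mol, which counts as about the same.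

Where does the step lead?

The step has a reaction energy in electronic energy between the minima at the two ends of the path at B3LYP-D3(BJ)/def2-SVP in the gas phase that comes to -41.1 kcal/mol. It also has a reaction energy in electronic energy between the minima at the two ends of the path at ωB97M-V/def2-TZVP//B3LYP-D3(BJ)/def2-SVP in the gas phase that comes to -48.5 kcal/mol.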